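`COC(=O)c1ccc(/[C:4]([CH:8]=[CH2:5])=[CH:6]/[CH:1]=[C:3]=O)cc1`

A: Look at the two ends of the chain. C3 is the ketene carbon, doubly bonded to oxygen and to C1. C5 is the bare methylene end of a vinyl group whose other carbon, C8, sits on C4. C4 also carries an aryl ring with a methyl ester group para to it, and C4 is doubly bonded to C6, which links to C1.

B: Write the step out.

A: Here it is: `COC(=O)c1ccc(/[C:4]([CH:8]=[CH2:5])=[CH:6]/[CH:1]=[C:3]=O)cc1>>COC(=O)c1ccc([C:4]2=[CH:8][CH2:5][C:3](=O)[CH:1]=[CH:6]2)cc1`.

B: What kind of step is that?

A: The step drawn here, read from left to right, is a six-electron ring closure of a dienylketene to a cyclohexa-2,4-dienone.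

B: Which bonds change, as drawn?

A: C3-C5 forms. C1-C6 rises to a double bond, and so does C4-C8. C3-C1, C6-C4 and C8-C5 each drop to a single bond. The product has a six-membered ring.

B: How high is the saddle point, then? And which number do we mean by "the barrier"?

A: We need a convention for that. Unless something else is named, an energy here is an electronic energy at ωB97M-V/def2-TZVP on geometries from B3LYP-D3(BJ)/def2-SVP in the gas phase, and a barrier is counted from the minimum at the reactant end of the path. On that footing, this step has a barrier in electronic energy above the minimum at the reactant end of the path at ωB97M-V/def2-TZVP//B3LYP-D3(BJ)/def2-SVP in the gas phase that comes to 10.7 kcal/mol.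

B: What does zero-point energy make of it?

A: The calculation arrives at a barrier in electronic energy with zero-point energy above the minimum at the reactant end of the path at ωB97M-V/def2-TZVP//B3LYP-D3(BJ)/def2-SVP in the gas phase that comes to 10.6 kcal/mol.

B: And the enthalpy?

A: The enthalpy of activation is the enthalpy of the saddle point minus that of the reactant minimum, with zero-point and thermal energy included. Here the step has a barrier in enthalpy above the minimum at the reactant end of the path at ωB97M-V/def2-TZVP//B3LYP-D3(BJ)/def2-SVP in the gas phase that comes to 9.8 kcal/mol.

B: Now free energy.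

A: The harmonic treatment yields a barrier in free energy (harmonic, 1 atm) above the minimum at the reactant end of the path at ωB97M-V/def2-TZVP//B3LYP-D3(BJ)/def2-SVP in the gas phase that comes to 11.8 kcal/mol. The low-mode treatment yields a barrier in free energy (low modes after Grimme, 1 atm) above the minimum at the reactant end of the path at ωB97M-V/def2-TZVP//B3LYP-D3(BJ)/def2-SVP in the gas phase that comes to 11.5 kcal/mol.

B: What about the other standard state?

A: The harmonic figure there is a barrier in free energy (harmonic, 1 M) above the minimum at the reactant end of the path at ωB97M-V/def2-TZVP//B3LYP-D3(BJ)/def2-SVP in the gas phase that comes to 11.8 kcal/mol. Its low-mode partner is a barrier in free energy (low modes after Grimme, 1 M) above the minimum at the reactant end of the path at ωB97M-V/def2-TZVP//B3LYP-D3(BJ)/def2-SVP in the gas phase that comes to 11.5 kcal/mol.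

B: Keep the geometries and vary the level. What comes out?

A: With the saddle point and the minima on both sides kept as optimised at B3LYP-D3(BJ)/def2-SVP, the barrier in electronic energy above the minimum at the reactant end of the path in the gas phase comes to 6.8 kcal/mol at B3LYP-D3(BJ)/def2-SVP, 10.8 kcal/mol at M06-2X/def2-TZVP, 9.8 kcal/mol at ωB97X-D/def2-SVP, 10.7 kcal/mol at ωB97X-D/def2-TZVP and 10.7 kcal/mol at ωB97M-V/def2-TZVP.

B: What is the shift for M06-2X/def2-TZVP, against the level of the geometries?

A: In electronic energy in the gas phase, the change from B3LYP-D3(BJ)/def2-SVP to M06-2X/def2-TZVP//B3LYP-D3(BJ)/def2-SVP raises the barrier, counted from the minimum at the reactant end of the path, by 4.0 kcal/mol.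

B: And for ωB97X-D/def2-SVP and ωB97X-D/def2-TZVP?

A: In electronic energy in the gas phase, the change from B3LYP-D3(BJ)/def2-SVP to ωB97X-D/def2-SVP//B3LYP-D3(BJ)/def2-SVP raises the barrier, counted from the minimum at the reactant end of the path, by 3.0 kcal/mol. Alongside it, in electronic energy in the gas phase, the change from B3LYP-D3(BJ)/def2-SVP to ωB97X-D/def2-TZVP//B3LYP-D3(BJ)/def2-SVP raises the barrier, counted from the minimum at the reactant end of the path, by 3.9 kcal/mol.

B: Where does the step lead?

A: The step has a reaction energy of -28.8 kcal/mol in electronic energy between the minima at the two ends of the path at ωB97M-V/def2-TZVP//B3LYP-D3(BJ)/def2-SVP in the gas phase. It also has a reaction energy of -28.0 kcal/mol in electronic energy between the minima at the two ends of the path at B3LYP-D3(BJ)/def2-SVP in the gas phase.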